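The case concerns two unsaturated ketones that rearrange by the same drawn step. For the 3,5-difluorophenyl member that step is `C[C:3]([CH3:9])=[C:6](C)[C:7](c1cc(F)cc(F)c1)=[O:1]>>C[C:3](=[CH2:9])/[C:6](C)=[C:7](/c1cc(F)cc(F)c1)[OH:1]`. The methyl carbon C9 hangs on the alkene carbon C3, which carries a second methyl group. C3 is double-bonded to C6, which bears one methyl group and is joined to the carbonyl carbon C7, and C7 carries O1. The drawing moves H9 from C9 to O1: H9-C9 breaks and H9-O1 forms. In the same step C9-C3 rises to a double bond and C6-C7 rises to a double bond, while C3-C6 drops to a single bond and C7-O1 drops to a single bond.

The isopropyl member starts from `C[C:3]([CH3:9])=[C:6](C)[C:7](=[O:1])C(C)C` and differs in one place only: the group on C7 is an isopropyl group, where the other member has a 3,5-difluorophenyl ring. The varied group stands on C7, next to O1, the atom that receives H9. It is attached to neither of the two atoms that H9 moves between.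

The forecaster reasoned that the group could act only through its influence on C7 and O1. It reasoned that the migrating hydrogen would carry some protic character and that a more electron-rich O1 should lower the barrier. The isopropyl group was expected to donate mildly to the carbonyl and make O1 a better acceptor. The forecaster thought the fluorinated ring would pull density from the carbonyl and leave O1 less basic. It also reasoned that the ring would stabilise the starting ketone by conjugation and that part of this stabilisation would be forfeited on the way up. The forecaster expected the isopropyl member to have the lower barrier by a small margin.

Energies are given in electronic energy at ωB97M-V/def2-TZVP//B3LYP-D3(BJ)/def2-SVP in the gas phase and a barrier is counted from the reactant at its lowest located minimum, unless something else is named. For the ordering of the two barriers, the blind forecast that the isopropyl member would have the lower barrier holds: the barrier in electronic energy above the reactant at its lowest located minimum at ωB97M-V/def2-TZVP//B3LYP-D3(BJ)/def2-SVP in the gas phase for the 3,5-difluorophenyl member, 32.2 kcal/mol, is higher than that for the isopropyl member, 29.6 kcal/mol. The barrier in electronic energy above the reactant at its lowest located minimum at ωB97M-V/def2-TZVP//B3LYP-D3(BJ)/def2-SVP in the gas phase of the 3,5-difluorophenyl member lies 2.6 kcal/mol above that of the isopropyl member. On the size of that gap, the blind forecast of 1.5 kcal/mol for the gap by which the isopropyl member would lie below the other, both barriers taken in electronic energy above the reactant at its lowest located minimum at ωB97M-V/def2-TZVP//B3LYP-D3(BJ)/def2-SVP in the gas phase, came out 1.1 kcal/mol too small, which counts as a hit.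

The discussion now moves to the two transition states. Bond orders are Wiberg bond orders in the IAO basis and charges are IAO charges, at B3LYP-D3(BJ)/def2-SVP. The varied group stands next to O1. The bond to ask about next is H9-O1, and then H9-C9. The two members are about the same in the H9-O1 distance, the H9-C9 distance, the charge on H9, the charge on C9 and the charge on O1, all at the transition state.

How evenly the two bonds change is a question for each member on its own. H9-C9 and H9-O1 are about equally far along at the transition state of the 3,5-difluorophenyl member, and at the transition state of the isopropyl member, H9-C9 and H9-O1 are about equally far along. As for the place of these saddle points on the path, the transition state is central in both members.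

The step ends at the dienol, drawn as `C=C(C)/C(C)=C(\O)c1cc(F)cc(F)c1` for the 3,5-difluorophenyl member and as `C=C(C)/C(C)=C(\O)C(C)C` for the isopropyl member. The reaction energy in electronic energy between the reactant and the product, each at its lowest located minimum at ωB97M-V/def2-TZVP//B3LYP-D3(BJ)/def2-SVP in the gas phase for the isopropyl member, 9.9 kcal/mol, and that for the 3,5-difluorophenyl member, 10.7 kcal/mol, are about the same.

The method that supplied the geometries offers a second pair of barriers for the reader to set beside the first. The barrier in electronic energy above the reactant at its lowest located minimum at B3LYP-D3(BJ)/def2-SVP in the gas phase for the 3,5-difluorophenyl member, 28.1 kcal/mol, is higher than that for the isopropyl member, 26.1 kcal/mol.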